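Start at the reactant end of the path, with two separate molecules on the page and nothing yet joining them. Here is the reaction as drawn, with labels on the atoms that take part: `C=C[N:8]=[N+:2]=[N-:9].O=[N+]([O-])c1cccc([C:5]#[CH:4])c1>>C=C[n:8]1[n:2][n:9][cH:4][c:5]1-c1cccc([N+](=O)[O-])c1`. I read it the way I read any scheme, one partner at a time. On the left sits an azide: three nitrogens in a chain, N8, N2 and N9, with a vinyl group on N8 and N9 at the open end. On the right sits a benzene ring with a nitro group and, meta to it, an alkyne: C5 is bonded to the ring, and C4 is the terminal carbon that carries the hydrogen. As drawn, from left to right, this step is a 1,3-dipolar cycloaddition of an azide to an alkyne.

Now the right-hand side of the scheme. N8 is bonded to C5 and N9 to C4, so N8-C5 and N9-C4 are the two new bonds. The vinyl group stays on N8, the nitrophenyl ring stays on C5, and C4 keeps its hydrogen. N2 remains in the middle of the chain, bonded to both N8 and N9 on each side of the arrow. The product holds a five-membered ring of three nitrogens in a row and two carbons.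

Two conventions come next, for everything that is counted below. The setting, unless another is named: electronic energy, B3LYP-D3(BJ)/def2-SVP, the gas phase, with a barrier measured from the complex of the two partners. By bond order is meant the Wiberg bond order in the IAO basis.

Two pairs of atoms carry the story, N8 with C5 and N9 with C4. How far apart do they stand near the start of the stretch in which the bonds change, and what does the energy read there? 4% into the stretch of the path in which the bonds change, the electronic energy at B3LYP-D3(BJ)/def2-SVP in the gas phase stands at 14.0 kcal/mol above the complex of the two partners; N8-C5 is 2.48 Å long (bond order 0.07), N9-C4 is 2.44 Å long (0.09).

The pass is the next thing I need for any plan. Where on the path does the transition state lie? The transition state is reached at 30% of the stretch of the path in which the bonds change. And how high is it? The climb comes out as a barrier of 20.1 kcal/mol at B3LYP-D3(BJ)/def2-SVP in the gas phase, in electronic energy, above the complex of the two partners. Beside it stands a barrier of 24.1 kcal/mol at ωB97M-V/def2-TZVP//B3LYP-D3(BJ)/def2-SVP in the gas phase, in electronic energy, above the complex of the two partners.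

How far have the forming bonds come at the transition state, taken as a pair? At the transition state the two forming bonds stand, on average, at 22% of their change in bond order; under 40% counts as early and over 60% as late, so it is early; the per cent of the stretch measures something else, the place on the way. Along the path the bonds change in one stage.

Now back to N8-C5 and N9-C4. What do these two bonds look like near the close of the stretch? 98% into the stretch of the path in which the bonds change, the electronic energy at B3LYP-D3(BJ)/def2-SVP in the gas phase stands at 47.4 kcal/mol below the complex of the two partners; N8-C5 is 1.49 Å long (bond order 1.11), N9-C4 is 1.38 Å long (1.30). Note that the point at 98% of that stretch is not the path's end: its energy stands 15.8 kcal/mol above the minimum at the product end of the path. The step comes with a reaction energy of -63.2 kcal/mol at B3LYP-D3(BJ)/def2-SVP in the gas phase, in electronic energy, between the minima at the two ends of the path.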